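`C[N+:1](=[CH2:5])[N-:7]C(=O)C(F)(F)F.C/[CH:8]=[CH:3]\[N+](=O)[O-]`

Put a nitro group in the place of a formyl group on C3, and what becomes of the barrier and of the two bonds that close the ring? The dipole `C=[N+](C)[N-]C(=O)C(F)(F)F` is common to both reactions. It meets `C/[CH:8]=[CH:3]\[N+](=O)[O-]` in the nitro member and `C/[CH:8]=[CH:3]\C=O` in the formyl member, two alkenes that carry a methyl group on C8 and differ only in the group on C3. The nitro reaction, with its reacting atoms labelled, is `C[N+:1](=[CH2:5])[N-:7]C(=O)C(F)(F)F.C/[CH:8]=[CH:3]\[N+](=O)[O-]>>C[N:1]1[CH2:5][C@@H:8](C)[C@@H:3]([N+](=O)[O-])[N:7]1C(=O)C(F)(F)F`. The formyl reaction is drawn with the same labels as `C[N+:1](=[CH2:5])[N-:7]C(=O)C(F)(F)F.C/[CH:8]=[CH:3]\C=O>>C[N:1]1[CH2:5][C@@H:8](C)[C@@H:3](C=O)[N:7]1C(=O)C(F)(F)F`.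

Reading the drawing, C5 of the dipole bonds to C8, N7 bonds to C3, and N1 stands between C5 and N7, so a ring closes through N1, C5, C8, C3 and N7. The product holds a five-membered ring. C5-N1 drops to a single bond, and C8-C3 drops to a single bond. The changed group sits directly on C3, an atom that gains a bond, and C8 stands next to that atom.

Several things are open. How high is the barrier in each member? How do C5-C8 and N7-C3 stand against each other once the group on C3 is changed? And how much charge sits on C3 at the saddle point?

What follows is electronic energy at ωB97M-V/def2-TZVP on geometries from B3LYP-D3(BJ)/def2-SVP in the gas phase, with each barrier counted from the separated molecules, wherever nothing else is named. On the barrier itself, going from the formyl member to the nitro member raises the barrier in electronic energy above the separated molecules at ωB97M-V/def2-TZVP//B3LYP-D3(BJ)/def2-SVP in the gas phase by 3.5 kcal/mol, from 8.6 kcal/mol to 12.1 kcal/mol.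

The transition states are the place to look next. The bond orders are of Wiberg's kind, in the IAO basis and the charges are IAO charges, at B3LYP-D3(BJ)/def2-SVP. The transition state is early in both members. The bond that ends on the changed atom is N7-C3, and the other new bond is C5-C8. Which of the two has come further with the nitro group in place? At the transition state of the nitro member, N7-C3 is less advanced than C5-C8. And with the formyl group on C3? C5-C8 is further along than N7-C3 at the transition state of the formyl member. How evenly do the two new bonds change in each case? The synchronicity at the transition state of the formyl member, 0.51, is smaller than that at the transition state of the nitro member, 0.57.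

Now the charge on C3, the atom that carries the group. The charge on C3 at the transition state of the nitro member, -0.11 e, is more positive than that at the transition state of the formyl member, -0.18 e. For the remaining measures of the transition state, the two members are about the same in the mean share of their change in bond order that the two forming bonds have made, the charge on C5, the charge on N7 and the charge on C8, all at the transition state.

The far end of the path remains: where does each step finish? The reaction energy in electronic energy between the separate, relaxed molecules of the two sides at ωB97M-V/def2-TZVP//B3LYP-D3(BJ)/def2-SVP in the gas phase for the formyl member, -42.9 kcal/mol, is higher than that for the nitro member, -46.9 kcal/mol. This account concerns one pair of reactions, and it names no cause for any of these differences. One question stays: how does the comparison of barriers read on the other method that the calculation used? The barrier in electronic energy above the separated molecules at B3LYP-D3(BJ)/def2-SVP in the gas phase for the nitro member, 4.7 kcal/mol, is higher than that for the formyl member, 1.8 kcal/mol.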